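`O=[C:8]=[C:7](Cl)Cl.Cl[C:6]#[CH:1]>>O=[C:8]1[C:7](Cl)(Cl)[CH:1]=[C:6]1Cl`

`O=[C:8]=[C:7](Cl)Cl.CC(C)(C)[C:6]#[CH:1]>>CC(C)(C)[C:6]1=[CH:1][C:7](Cl)(Cl)[C:8]1=O`

One class holds both reactions shown: taken from left to right as drawn, either one is a [2+2] cycloaddition of a ketene with an alkyne to a cyclobutenone.

Same in the chloro member and the tert-butyl member: the left-hand side holds the ketene, with C8 as its carbonyl carbon and two chlorines on C7. Its partner there is a terminal alkyne, C6 triple-bonded to C1, with the hydrogen on C1. The right-hand side is one molecule, a four-membered ring running C8, C7, C1, C6. Two bonds are new on that side: C7-C1 forms and C8-C6 forms. Two multiple bonds of the left-hand side are gone as drawn: C7-C8 drops to a single bond, and C6-C1 drops to a double bond, now part of the ring. The one group that differs between the members stands on C6: a chlorine atom in the chloro member, a tert-butyl group in the tert-butyl member. On the left-hand side it sits directly on the alkyne carbon C6, an atom whose bonds change. On the right-hand side it is still on C6, now a ring carbon bonded to C8 and C1, so the group is attached right at the new C8-C6 bond.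

The level B3LYP-D3(BJ)/def2-SVP and the gas phase are common to the four reaction energies; one definition serves both members: right-hand side less left-hand side, taken between the separate, relaxed molecules of the two sides; the four numbers rest on the structures optimised at B3LYP-D3(BJ)/def2-SVP, on which the harmonic frequencies are computed at the same level; which member has the lower, that is the more negative, reaction energy is said only for differences above 1.0 kcal/mol; in the free energies the temperature is 298.15 K and each molecule is an ideal gas at 1 atm; where two molecules become one, the free motion of two is traded for vibration in one, and the entropy so lost puts the reaction energy in free energy above the electronic one.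

In electronic energy the reaction energy of the chloro member is -61.9 kcal/mol and that of the tert-butyl member -59.2 kcal/mol; the two differ by 2.7 kcal/mol, with the chloro member the lower.

Taken in free energy, the reaction energy is -47.3 kcal/mol in the chloro member's case and -43.5 kcal/mol in the tert-butyl member's: the chloro member is lower in reaction energy by 3.8 kcal/mol.

Subtracting the chloro member's reaction energy from the tert-butyl member's gives the energy of a formal exchange: the tert-butyl member's reaction forwards, the chloro member's backwards.

Between electronic energy and free energy the shifts in reaction energy are +14.6 kcal/mol for the chloro member, +15.7 kcal/mol for the tert-butyl member; the difference reads +2.7 kcal/mol in electronic energy and +3.8 kcal/mol in free energy and so changes by 1.1 kcal/mol.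

The count for this class covers 63 pairs built from 55 reactions: a pair's difference changes by a median of 0.6 kcal/mol, against 15.6 kcal/mol for a reaction energy alone, both as sizes; in eight pairs out of ten the change is 1.5 kcal/mol or less; a lower member can be named in electronic energy in 57 pairs: in free energy the same member is lower in 54, the other in none, and the call is too close in 3; that count includes this pair.

Looking ahead to the next pair of this class, estimate the difference in free energy by the one in electronic energy; eight times out of ten the two lie within 1.5 kcal/mol; of the 57 ranked pairs the ranking survives in 54; one reaction energy alone shifts by 15.6 kcal/mol in the median, at least double the 0.6 kcal/mol of a difference; whether the harmonic treatment is right in itself, these counts do not say.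

This pair's own difference changes by 1.1 kcal/mol between the two settings, within the rule's 1.5 kcal/mol; the chloro member stays the lower member, in electronic energy and in free energy.

How often such an estimate holds was counted on some computed cases of the class; for further cases it may hold less often.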